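On seeing `[N-:8]=[N+:4]=[O:6].C=CC(=O)OC[CH:1]=[CH2:3]>>C=CC(=O)OC[C@@H:1]1[N:8]=[N:4][O:6][CH2:3]1`, the forecaster thought first of a notoriously sluggish dipole meeting a plain alkene.

As drawn, from left to right, this step is a 1,3-dipolar cycloaddition of nitrous oxide to an alkene.

Partner A is `[N-:8]=[N+:4]=[O:6]`, which bears N4, O6 and N8, and partner B is `[CH2:3]=[CH:1]COC(=O)C=C`, which bears C1 and C3. In partner A, N4 stands between N8 and O6. In partner B, C3 is the methylene end of the alkene, and C1 carries the arm that leads to the ester oxygen. The second carbon-carbon double bond, the one beside the ester carbonyl, is drawn alike on both sides. In the drawn product O6 is bonded to C3 and N8 to C1, which closes a five-membered ring. C3-C1 drops to a single bond, and O6-N4 drops to a single bond.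

What barrier should such a pair face? The forecaster reasoned that the linear dipole would have to bend considerably, at a cost in energy. It thought the alkene would offer scant electronic help, with neither a donor nor a strong acceptor directly on C1 or C3. The forecaster judged that a free-energy penalty for bringing two molecules together would come on top of the electronic barrier.

What should the two forming bonds look like at the saddle point? The forecaster reasoned that N8 would be the nucleophilic end and that O6 would be a poor electrophilic terminus, but probably had the polarity backwards: in the usual picture of nitrous oxide, the oxygen is the nucleophilic end and the terminal nitrogen the electrophilic one. It expected the methylene arm on C1 to lengthen the approach of N8 somewhat, and it expected O6 to reach the open end at C3. N8-C1 was expected to be the shorter of the two distances and O6-C3 the longer.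

Where on the path should the saddle point sit? The forecaster expected it roughly midway, neither very early nor very late, with partial bonds of moderate length.

Now the calculation. What follows is free energy (harmonic, 1 atm) at M06-2X/def2-TZVP on geometries from B3LYP-D3(BJ)/def2-SVP in the gas phase, with each barrier counted from the separated molecules, wherever nothing else is named. The path has a single stage, and its saddle point has a single imaginary frequency of 442i cm-1.

Which frontier pairing lies closer? The gap from the HOMO of partner A to the LUMO of partner B at B3LYP-D3(BJ)/def2-SVP, 8.0 eV, is larger than the gap from the HOMO of partner B to the LUMO of partner A at B3LYP-D3(BJ)/def2-SVP, 6.9 eV.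

What does it take to bring the partners into shape? The electronic distortion energy of partner A at B3LYP-D3(BJ)/def2-SVP in the gas phase, 33.6 kcal/mol, is larger than that of partner B, 7.7 kcal/mol. Against that cost stands an electronic interaction energy of -19.2 kcal/mol between the two distorted partners at the transition state at B3LYP-D3(BJ)/def2-SVP in the gas phase. The 33.6 kcal/mol of electronic energy to distort partner A, the 7.7 kcal/mol of electronic energy to distort partner B and the electronic interaction energy of -19.2 kcal/mol between them add up to the barrier of 22.1 kcal/mol in electronic energy above the separated molecules at B3LYP-D3(BJ)/def2-SVP in the gas phase. The climb as a whole comes out as a barrier of 43.4 kcal/mol at M06-2X/def2-TZVP//B3LYP-D3(BJ)/def2-SVP in the gas phase, in free energy (harmonic, 1 atm), above the separated molecules. The blind forecast of 38.0 kcal/mol for the barrier in free energy (harmonic, 1 atm) above the separated molecules at M06-2X/def2-TZVP//B3LYP-D3(BJ)/def2-SVP in the gas phase was 5.4 kcal/mol too low.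

Next, the geometry of the ring that is closing. The optimised structure has an N8-C1 distance of 2.03 Å at the transition state. The forecast of 2.10 Å for N8-C1 was 0.07 Å too long, which counts as a hit. On the oxygen side there is an O6-C3 distance of 2.06 Å. The forecast of 2.30 Å for O6-C3 was 0.24 Å too long.

The last question concerns position along the path. Charges are IAO charges and bond orders are Wiberg bond orders in the IAO basis, at B3LYP-D3(BJ)/def2-SVP. The saddle point carries N8-C1 with a bond order of 0.42 at the transition state and O6-C3 with a bond order of 0.35. Within the frameworks of the partners the calculation has O6-N4 with a bond order of 1.40, C3-C1 with a bond order of 1.49 and N8-N4 with a bond order of 2.10. N8-C1 has made 43% of its change in bond order, and O6-C3 has made 38% of its change in bond order. On average the two forming bonds stand at 41% of their change in bond order. The blind forecast that the transition state would be central holds: this is a central transition state.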